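`COc1ccc([C:5]2=[CH:7][CH2:8][C:3](=[O:1])[C@@H:9]2C)cc1`

C8-C3 and C9-C3 are the two bonds to keep your eye on as you read this reaction: `COc1ccc([C:5]2=[CH:7][CH2:8][C:3](=[O:1])[C@@H:9]2C)cc1>>COc1ccc(/[C:5]([CH:7]=[CH2:8])=[CH:9]/C)cc1.[C-:3]#[O+:1]`. The step drawn here, read from left to right, is a cheletropic loss of carbon monoxide from a cyclic ketone to a diene.

What is the reactant? It is the ketone `COc1ccc([C:5]2=[CH:7][CH2:8][C:3](=[O:1])[C@@H:9]2C)cc1`, a cyclic ketone with five atoms in its ring and one carbon-carbon double bond in that ring. Walk round the ring with me. C3 is the carbonyl carbon, double-bonded to O1. From C3 you go to C8, a methylene carbon, then to C7, which carries one hydrogen, then across the ring's double bond to C5, then to C9, and from C9 back to C3.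

What has to break? C8-C3 breaks and C9-C3 breaks, so C3 leaves the ring with O1 as its one remaining partner. What has to form? No new bond is drawn between atoms that were apart: every other change is a change of order. C3 and O1 leave as carbon monoxide, `[C-]#[O+]`, and the link between them, drawn double in the ketone, is drawn triple there. The four carbons C8, C7, C5 and C9 remain as an open chain, the diene `[CH2:8]=[CH:7]/[C:5](=[CH:9]\C)c1ccc(OC)cc1`. How do you read that chain? C8-C7 rises to a double bond, C5-C9 rises to a double bond, and C7-C5 drops to a single bond.

Now, what do the reacting atoms carry? C3 has nothing beyond O1, C8 and C9. C8 has two hydrogens and nothing else, and it ends as the methylene end of the diene. C7 has one hydrogen on both sides of the arrow. C5 bears a para-methoxyphenyl group and keeps it, so in the diene that group stands on an inner carbon of the chain. C9 bears a methyl group and one hydrogen, and it is a stereocentre in the ketone as drawn. So C3 is bonded to two unlike neighbours: C8 with hydrogens alone, and C9 with its methyl group, right next to the aryl-bearing C5.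

Where on the path between the ketone and the products does the saddle point lie?

Energies are electronic, at B3LYP-D3(BJ)/def2-SVP in the gas phase, counted from the minimum at the reactant end of the path; how far a bond has come means the share made of its change in Wiberg bond order between the path's two ends. 58.3 kcal/mol is the barrier, +31.6 kcal/mol the reaction energy. The saddle point in numbers: C8-C3 2.29 Å (bond order 0.32) and C9-C3 2.00 Å (bond order 0.46). At the saddle point the two breaking bonds have come 59% of their way on the mean; its class, 333 steps computed alike, has a median of 58%, with eight of ten from 56% to 60%: this step lies at the upper edge of that span, within a point of its end. Up to a reaction energy of +28.4 kcal/mol, their median, these steps make up the less uphill half, with saddle points at a median of 57%; the other half at 58%: within a point of each other: in this class the two halves do not part; this step is of the more uphill half. Its class beside two others computed alike, in the order of their median reaction energies; each gives that median and the median of how far the bonds have come at the saddle points: 120 steps of the kind a 1,3-dipolar cycloaddition of an azomethine imine to an alkene: -37.5 kcal/mol, 31%; 45 steps of the kind a 1,3-dipolar cycloaddition of an azimine to an alkene: -26.9 kcal/mol, 39%; this step's own class, 333 steps: +28.4 kcal/mol, 58%. Eight of ten or more of the steps of this step's class keep within 2 points of its median; allow for as much on a next step of the class.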